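How high is the climb to close this ring, and where along the path does the saddle point sit?

Start from the drawing: `F[C:2]([CH+]/C=[CH:4]/[c:3]1ccccc1)=[CH2:5]>>F[C+:2]1C=C[C@H:4]([c:3]2ccccc2)[CH2:5]1`.

Reading the left side: an open-chain cation. C2 carries the fluorine and is double-bonded to the methylene end, C5. The formal positive charge stands on the carbon next to C2. At the far end of the chain, C4 carries the phenyl ring, attached through C3. On the right, the formal charge stands on C2, which still carries the fluorine, and the molecule now holds a ring of five carbons.

As drawn, from left to right, this step is a 4 pi electrocyclic ring closure of a pentadienyl cation.

A note on terms for later: by bond order is meant the Wiberg bond order in the IAO basis, by charge the IAO charge, at B3LYP-D3(BJ)/def2-SVP.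

One new bond is needed: C5-C4 forms. C5-C2 drops to a single bond, as does the double bond from C4 to its neighbouring chain CH, and the bond between the two unlabelled chain CH carbons rises to a double bond. The link to the phenyl ring, C4-C3, is drawn single on both sides, so what order does it carry along the way? How long is C5-C4 at the saddle point, and how far has it come? Does either end of the new bond pick up charge on the way in?

The optimised saddle point has a C5-C4 distance of 2.16 Å at the transition state, against a C5-C4 distance of 1.55 Å at the product end of the path. Its bonds show a C5-C4 bond order of 0.41 at the transition state, with a C5-C2 bond order of 1.40 and a C4-C3 bond order of 1.19. C5-C4 stands at 38% of its change in bond order. This is an early transition state, and the path has a single stage.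

Now the two ends of the new bond. C5 goes from a charge of -0.25 e on C5 at the reactant end of the path to a charge of -0.27 e on C5 at the transition state. C4 goes from a charge of 0.01 e on C4 at the reactant end of the path to a charge of -0.02 e on C4 at the transition state.

Then the height. Energies are given in free energy (harmonic, 1 atm) at ωB97X-D/def2-SVP//B3LYP-D3(BJ)/def2-SVP in the gas phase, unless something else is named, and a barrier is counted from the reactant at its lowest located minimum. The calculation gives a barrier in free energy (harmonic, 1 atm) above the reactant at its lowest located minimum at ωB97X-D/def2-SVP//B3LYP-D3(BJ)/def2-SVP in the gas phase that comes to 16.2 kcal/mol. For the medium, going from the gas phase to the SMD (solvation model based on density) continuum model of acetonitrile at B3LYP-D3(BJ)/def2-SVP, in electronic energy, lowers the barrier, counted from the reactant at its lowest located minimum, by 3.4 kcal/mol.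

Where does the step end? The cyclic cation comes out with a reaction energy of -8.3 kcal/mol in free energy (harmonic, 1 atm) between the separate, relaxed molecules of the two sides at ωB97X-D/def2-SVP//B3LYP-D3(BJ)/def2-SVP in the gas phase.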